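Notes to self, starting with the groups at the reacting atoms, straight from the drawing: `COC(=O)[CH:7]=[N+:4]=[N-:3].C[C:9]#[C:1]C>>COC(=O)[C@@H:7]1[N:4]=[N:3][C:1](C)=[C:9]1C`. C7 carries the ester group and one hydrogen, and C9 and C1 carry one methyl group each.

The step drawn here, read from left to right, is a 1,3-dipolar cycloaddition of a diazo compound to an alkyne.

Left side, two molecules. The diazo ester `COC(=O)[CH:7]=[N+:4]=[N-:3]` has a chain of three atoms, C7, N4 and N3, with a formal plus on N4 and a formal minus on N3. The alkyne `C[C:9]#[C:1]C` has its triple bond between C9 and C1. Its two ends carry the same group, so swapping C9 and C1 gives the same connectivity in the product.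

Right side, one molecule: `COC(=O)[C@@H:7]1[N:4]=[N:3][C:1](C)=[C:9]1C`. It has a ring of five atoms, running C7, N4, N3, C1, C9 and back to C7, and the drawing shows no formal charges on it. Two bonds form, C7-C9 and N3-C1, and no bond breaks outright. C7-N4 drops to a single bond. C9-C1 drops to a double bond. C7 is a stereocentre in the product as drawn, with one configuration shown.

In this class two molecules become one; everything here is at B3LYP-D3(BJ)/def2-SVP in the gas phase, the geometries and harmonic frequencies too; the two reaction energies told here are taken between the separate, relaxed molecules of the two sides, as the product side's energy less the reactant side's; 298.15 K, every species an ideal gas at 1 atm.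

In electronic energy the reaction energy is -44.8 kcal/mol, in free energy -27.7 kcal/mol: this step's correction comes to +17.1 kcal/mol.

The entropy term alone comes to +14.3 kcal/mol: the product is one molecule where two moved and turned freely, and that motion is now vibration; the rest of the correction, +2.8 kcal/mol, is zero-point energy and thermal enthalpy.

Across all classes, over 22,021 computed steps in which two molecules become one (none larger than 28 non-hydrogen atoms), +18.1 kcal/mol is the median correction, and from +16.1 kcal/mol to +19.7 kcal/mol lie four in five; a step of an unknown class can go by this: add 18.1 kcal/mol to its electronic reaction energy, give or take 2.0 kcal/mol. The margin is too narrow for some kinds of joining, though, whose correction is only about 15 kcal/mol.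

Set apart as this class, 479 counted steps show a median correction of +17.6 kcal/mol, with +15.8 kcal/mol to +19.3 kcal/mol for four in five; this step lies inside that range.

The class's rule gives a further step's reaction energy in free energy as its electronic reaction energy plus 17.6 kcal/mol, give or take 1.8 kcal/mol, as far as that range reaches from the median; such a margin covers the correction alone and says nothing of how accurate either reaction energy is.

This step by the coarser rule: -26.7 kcal/mol, against -27.7 kcal/mol from the calculation, a gap of 1.0 kcal/mol, inside that rule's margin of 2.0 kcal/mol.

By the class's median, -44.8 kcal/mol plus 17.6 kcal/mol, the estimate for this step is -27.2 kcal/mol: a gap of 0.5 kcal/mol to the computed -27.7 kcal/mol, inside the class's margin of 1.8 kcal/mol; on this step the class's rule is the closer of the two.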